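The ring in which the bonds change holds five reacting atoms at the saddle point, in the step drawn as `[CH2:5]=[NH+:8][CH2-:6].CC(C)O[CH:9]=[C:3](C)C>>CC(C)O[C@@H:9]1[CH2:6][NH:8][CH2:5][C:3]1(C)C`. As drawn, from left to right, this step is a 1,3-dipolar cycloaddition of an azomethine ylide to an alkene.

Start with the left side. In `[CH2:5]=[NH+:8][CH2-:6]`, C5 is double-bonded to the positively charged N8, and N8 is joined to C6, which carries the negative charge. In `C[C:3](C)=[CH:9]OC(C)C`, C9 holds the isopropoxy oxygen and C3 holds two methyl groups, with a double bond between them. C5-C3 and C6-C9 are the new bonds that close the ring. C5-N8 drops to a single bond, and C3-C9 drops to a single bond. The transition state is endo, with the isopropoxy group as the reference group.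

For anyone planning this ring closure, three questions are open. How high is the barrier? How far does that number differ from one level to the next? What reaction energy goes with each level?

The level is B3LYP-D3(BJ)/def2-SVP in the gas phase, the energies are given in electronic energy and a barrier is counted from the separated molecules, unless something else is named. The saddle point and the minima on both sides were optimised at this level, and every other level here is a single point on those geometries.

The starting value is a barrier of 2.4 kcal/mol at B3LYP-D3(BJ)/def2-SVP in the gas phase, in electronic energy, above the separated molecules. The first single point comes to a barrier of 11.3 kcal/mol at B3LYP/def2-SVP//B3LYP-D3(BJ)/def2-SVP in the gas phase, in electronic energy, above the separated molecules. The next level carries two numbers, a barrier of 1.6 kcal/mol at PBE0-D3(BJ)/def2-SVP//B3LYP-D3(BJ)/def2-SVP in the gas phase, in electronic energy, above the separated molecules and a barrier of 12.2 kcal/mol at PBE0-D3(BJ)/def2-SVP//B3LYP-D3(BJ)/def2-SVP in the gas phase, in electronic energy, above the complex of the two partners. The level after it also carries two, a barrier of 1.4 kcal/mol at M06-2X/6-31G(d)//B3LYP-D3(BJ)/def2-SVP in the gas phase, in electronic energy, above the separated molecules and a barrier of 11.0 kcal/mol at M06-2X/6-31G(d)//B3LYP-D3(BJ)/def2-SVP in the gas phase, in electronic energy, above the complex of the two partners. The depth of the complex is no sharp number here: in a double-zeta basis close partners borrow each other's basis functions, and that lowers both the complex and the transition state by a few kcal/mol against the separated molecules. Two levels remain, and they differ in basis set alone. One of them yields a barrier of 4.0 kcal/mol at ωB97X-D/def2-SVP//B3LYP-D3(BJ)/def2-SVP in the gas phase, in electronic energy, above the separated molecules. The other yields a barrier of 6.5 kcal/mol at ωB97X-D/def2-TZVP//B3LYP-D3(BJ)/def2-SVP in the gas phase, in electronic energy, above the separated molecules.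

Now the other end of the path, with the levels in the same order. The calculation starts from a reaction energy of -61.2 kcal/mol at B3LYP-D3(BJ)/def2-SVP in the gas phase, in electronic energy, between the separate, relaxed molecules of the two sides. Next comes a reaction energy of -52.6 kcal/mol at B3LYP/def2-SVP//B3LYP-D3(BJ)/def2-SVP in the gas phase, in electronic energy, between the separate, relaxed molecules of the two sides. The following two levels give a reaction energy of -70.4 kcal/mol at PBE0-D3(BJ)/def2-SVP//B3LYP-D3(BJ)/def2-SVP in the gas phase, in electronic energy, between the separate, relaxed molecules of the two sides and a reaction energy of -74.8 kcal/mol at M06-2X/6-31G(d)//B3LYP-D3(BJ)/def2-SVP in the gas phase, in electronic energy, between the separate, relaxed molecules of the two sides. The remaining pair gives a reaction energy of -71.5 kcal/mol at ωB97X-D/def2-SVP//B3LYP-D3(BJ)/def2-SVP in the gas phase, in electronic energy, between the separate, relaxed molecules of the two sides and a reaction energy of -66.6 kcal/mol at ωB97X-D/def2-TZVP//B3LYP-D3(BJ)/def2-SVP in the gas phase, in electronic energy, between the separate, relaxed molecules of the two sides.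

Back to the barrier, with each level set against the geometry's own. Take the dispersion term to begin with: at B3LYP-D3(BJ)/def2-SVP, in electronic energy, the D3(BJ) dispersion term lowers the barrier, counted from the separated molecules, by 8.9 kcal/mol. For the next level, with B3LYP-D3(BJ)/def2-SVP as the reference, PBE0-D3(BJ)/def2-SVP//B3LYP-D3(BJ)/def2-SVP moves the barrier, counted from the separated molecules, by no more than 0.8 kcal/mol, in electronic energy in the gas phase: the two values count as about the same. Turning to the level after it, with B3LYP-D3(BJ)/def2-SVP as the reference, M06-2X/6-31G(d)//B3LYP-D3(BJ)/def2-SVP moves the barrier, counted from the separated molecules, by no more than 1.0 kcal/mol, in electronic energy in the gas phase: the two values count as about the same. For the first of the remaining pair, with B3LYP-D3(BJ)/def2-SVP as the reference, ωB97X-D/def2-SVP//B3LYP-D3(BJ)/def2-SVP gives a barrier, counted from the separated molecules, that is 1.6 kcal/mol higher, in electronic energy in the gas phase. And for the second, with B3LYP-D3(BJ)/def2-SVP as the reference, ωB97X-D/def2-TZVP//B3LYP-D3(BJ)/def2-SVP gives a barrier, counted from the separated molecules, that is 4.1 kcal/mol higher, in electronic energy in the gas phase.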